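Start with what the drawing can tell us: `C/[N:8]=[C:5](\C)[O:7][c:6]1cccc(C(F)F)c1>>C[N:8]([C:5](C)=[O:7])[c:6]1cccc(C(F)F)c1`. N8 carries a methyl group, C5 carries a second methyl group, and O7 links C5 to C6, a carbon of a benzene ring that bears a difluoromethyl group in the meta position. Which bonds must change? C6-N8 forms and C6-O7 breaks, while O7-C5 rises to a double bond and C5-N8 drops to a single bond. As drawn, from left to right, this step is a Chapman rearrangement.

Before any number, what would one guess from the structures alone? The forecaster reasoned that N8 would attack C6 as C6-O7 let go. It pictured N8, C5, O7 and C6 forced into one small ring at the saddle point. The forecaster judged that geometry costly and the angle of attack on the ring poor. It reasoned that the meta difluoromethyl group should soak up negative charge on the ring through induction alone. The forecaster concluded that this group should trim the barrier slightly. The forecaster argued that the strong carbonyl and the conjugated nitrogen lone pair of the amide should outweigh the weak links of the imidate. It thought the aryl-nitrogen bond a good exchange for the aryl-oxygen bond.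

What exactly is being compared? A barrier is a number only once its kind of energy, zero, level and medium are fixed. What follows is electronic energy at ωB97M-V/def2-TZVP on geometries from B3LYP-D3(BJ)/def2-SVP in the gas phase wherever nothing else is named, with each barrier counted from the reactant at its lowest located minimum. How high, then, is the saddle point? The calculation gives a barrier in electronic energy above the reactant at its lowest located minimum at ωB97M-V/def2-TZVP//B3LYP-D3(BJ)/def2-SVP in the gas phase that comes to 38.2 kcal/mol. The blind forecast of 38.0 kcal/mol for the barrier in electronic energy above the reactant at its lowest located minimum at ωB97M-V/def2-TZVP//B3LYP-D3(BJ)/def2-SVP in the gas phase lies 0.2 kcal/mol under the calculated value and counts as a hit.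

A sceptic asks next what other levels give. On the geometries optimised at B3LYP-D3(BJ)/def2-SVP, the saddle point's and those of the minima on both sides, the barrier in electronic energy above the reactant at its lowest located minimum in the gas phase comes to 39.4 kcal/mol at B3LYP-D3(BJ)/def2-SVP, 41.0 kcal/mol at M06-2X/6-311+G(d,p), 43.6 kcal/mol at M06-2X/6-31G(d), 38.0 kcal/mol at ωB97X-D/6-311+G(d,p) and 38.2 kcal/mol at ωB97M-V/def2-TZVP. How does each move from the level that made the geometries? Set against B3LYP-D3(BJ)/def2-SVP, M06-2X/6-311+G(d,p)//B3LYP-D3(BJ)/def2-SVP raises the barrier, counted from the reactant at its lowest located minimum, by 1.6 kcal/mol, both in electronic energy in the gas phase. Next, set against B3LYP-D3(BJ)/def2-SVP, M06-2X/6-31G(d)//B3LYP-D3(BJ)/def2-SVP raises the barrier, counted from the reactant at its lowest located minimum, by 4.2 kcal/mol, both in electronic energy in the gas phase. Finally, set against B3LYP-D3(BJ)/def2-SVP, ωB97X-D/6-311+G(d,p)//B3LYP-D3(BJ)/def2-SVP lowers the barrier, counted from the reactant at its lowest located minimum, by 1.4 kcal/mol, both in electronic energy in the gas phase.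

What if a continuum surrounds the molecule? Two models of one solvent come first. Going from the gas phase to a conductor-like polarizable continuum model of toluene at B3LYP-D3(BJ)/def2-SVP, in electronic energy, lowers the barrier, counted from the reactant at its lowest located minimum, by 2.1 kcal/mol; going from the gas phase to the SMD (solvation model based on density) continuum model of toluene at B3LYP-D3(BJ)/def2-SVP, in electronic energy, lowers the barrier, counted from the reactant at its lowest located minimum, by 2.3 kcal/mol. Two models of a second solvent come next. Going from the gas phase to a conductor-like polarizable continuum model of acetonitrile at B3LYP-D3(BJ)/def2-SVP, in electronic energy, lowers the barrier, counted from the reactant at its lowest located minimum, by 3.9 kcal/mol; going from the gas phase to the SMD (solvation model based on density) continuum model of acetonitrile at B3LYP-D3(BJ)/def2-SVP, in electronic energy, lowers the barrier, counted from the reactant at its lowest located minimum, by 4.3 kcal/mol.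

Where does the step lead? The step has a reaction energy in electronic energy between the minima at the two ends of the path at ωB97M-V/def2-TZVP//B3LYP-D3(BJ)/def2-SVP in the gas phase that comes to -18.1 kcal/mol. It also has a reaction energy in electronic energy between the minima at the two ends of the path at B3LYP-D3(BJ)/def2-SVP in the gas phase that comes to -19.3 kcal/mol. It also shows a reaction energy in electronic energy between the separate, relaxed molecules of the two sides at ωB97M-V/def2-TZVP//B3LYP-D3(BJ)/def2-SVP in the gas phase that comes to -20.6 kcal/mol. The blind forecast of -18.0 kcal/mol for the reaction energy in electronic energy between the separate, relaxed molecules of the two sides at ωB97M-V/def2-TZVP//B3LYP-D3(BJ)/def2-SVP in the gas phase lies 2.6 kcal/mol over the calculated value.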